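In the reaction `COc1cccc([C:3]#[N+:8][S-:2])c1.C[C:9]#[C:6]Br>>COc1cccc(-[c:3]2[n:8][s:2][c:9](C)[c:6]2Br)c1`, C3 carries a phenyl ring with a methoxy group meta to the point of attachment, C9 carries a methyl group, and C6 carries a bromine atom. The step drawn here, read from left to right, is a 1,3-dipolar cycloaddition of a nitrile sulfide to an alkyne. The nitrile sulfide `COc1cccc([C:3]#[N+:8][S-:2])c1` is a chain of three atoms: C3 is triply bonded to N8, and N8 is singly bonded to the terminal sulfur S2. N8 bears a formal positive charge and S2 a formal negative charge, and the molecule as a whole is neutral. The alkyne `C[C:9]#[C:6]Br` has its triple bond between C9 and C6, and its two ends bear different groups. Two bonds form. C3-C6 links the aryl-bearing carbon of the nitrile sulfide to the bromine-bearing carbon of the alkyne, and S2-C9 links the sulfur to the methyl-bearing carbon. C3-N8 is a triple bond in the reactant and a ring bond in the product. C6-C9 likewise is a triple bond in the reactant and a ring bond in the product. The product `COc1cccc(-[c:3]2[n:8][s:2][c:9](C)[c:6]2Br)c1` carries no formal charges. Its five-membered ring runs through C3, N8, S2, C9 and C6, with nitrogen and sulfur as neighbours and the bromine-bearing carbon between the two other ring carbons.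
Nothing was optimised in a solvent model: the gas-phase geometries are kept, and the energy in such a model is computed on them as they are; every barrier is taken from the separated molecules; every barrier here is an electronic energy at B3LYP-D3(BJ)/def2-SVP. From the gas phase to a conductor-like polarizable continuum model of acetonitrile this step's barrier goes from 9.0 kcal/mol to 11.5 kcal/mol, and the shift is +2.5 kcal/mol. In the class as counted, 413 steps, the barrier shifts by a median of +2.5 kcal/mol, in eight of ten steps by +1.9 kcal/mol to +3.8 kcal/mol; this step belongs to those counted and lies within that span. When a further step of the class is taken up, add 2.5 kcal/mol to the value in the gas phase, and the result estimates that step's barrier in the conductor-like model of acetonitrile; the margin that goes with the estimate is 1.3 kcal/mol (so far does the span reach from its median); that margin is on the change of medium alone; the margin of this class is larger than half of its median shift (1.3 kcal/mol against 2.5 kcal/mol): in eight of ten counted steps the barrier shifts the same way, by +1.9 kcal/mol at one end and +3.8 kcal/mol at the other. For the step at hand, 9.0 kcal/mol plus 2.5 kcal/mol gives 11.5 kcal/mol, the very value computed in the conductor-like model of acetonitrile, to the tenth; the barrier in the gas phase, left as it is, lies 2.5 kcal/mol from the value computed in the conductor-like model of acetonitrile.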